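`CC[C:1]#[N+:4][CH2-:7].C[C:5](C)=[N:9]C(F)(F)F`

Step notes, bonds up front: C1-C5 forms, C7-N9 forms, and C5-N9 drops to a single bond. The whole step as drawn: `CC[C:1]#[N+:4][CH2-:7].C[C:5](C)=[N:9]C(F)(F)F>>CC[C:1]1=[N:4][CH2:7][N:9](C(F)(F)F)[C:5]1(C)C`. The step drawn here, read from left to right, is a 1,3-dipolar cycloaddition of a nitrile ylide to an imine.

No bond on either side is broken outright. The nitrile ylide is a three-atom chain, C1, N4, C7. C1 carries an ethyl group and a triple bond to N4, N4 carries the formal plus charge, and C7 is a methylene end with the formal minus charge. The imine has a double bond between C5 and N9, two methyl groups on C5, and a trifluoromethyl group on N9. On the right stands one neutral molecule with a five-membered ring, read round as C1, N4, C7, N9, C5. The only double bond in that ring joins C1 and N4, the atoms that shared a triple bond in the ylide. C7 is a methylene between the two ring nitrogens, and neither nitrogen has a formal charge any more. N9 is bonded to three atoms: C5, C7 and the carbon of the trifluoromethyl group. C5 is bonded to four: C1, N9 and its two methyl carbons.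

Both levels are run on one set of geometries, from B3LYP-D3(BJ)/def2-SVP; each reaction energy is taken between the separate, relaxed molecules of the two sides; the comparison is of electronic energies in the gas phase. For this step the calculation gives a reaction energy of -66.7 kcal/mol at M06-2X/def2-TZVP and of -69.4 kcal/mol at ωB97M-V/def2-TZVP, a shift of -2.7 kcal/mol. Within the class, over 45 counted steps, shifts run from -3.1 kcal/mol to -2.2 kcal/mol in eight cases of ten, with a median of -2.6 kcal/mol; this step is among those counted and lies inside that span. For a further step in this class, take 2.6 kcal/mol off the value at M06-2X/def2-TZVP, and the result estimates that step's reaction energy at ωB97M-V/def2-TZVP, allowing 0.5 kcal/mol, that span's farthest reach from its median; it is the shift's spread that the margin measures: how near either level comes to the true value is another matter. Applied to this step, the rule turns -66.7 kcal/mol into -69.3 kcal/mol (less 2.6 kcal/mol); the calculation at ωB97M-V/def2-TZVP has -69.4 kcal/mol, a gap of 0.1 kcal/mol, inside the margin.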